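`Br[c:9]1[n:7][n:2][cH:11][n:3][n:8]1.CO[C:1]#[CH:5]>>CO[C:1]1=[CH:5][C@@H:11]2[N:2]=[N:7][C@@:9]1(Br)[N:8]=[N:3]2`

`CC[c:9]1[n:7][n:2][cH:11][n:3][n:8]1.CO[C:1]#[CH:5]>>CC[C@:9]12[N:7]=[N:2][C@H:11]([N:3]=[N:8]1)[CH:5]=[C:1]2OC`

Taken from left to right as drawn, each of the two reactions is a Diels-Alder reaction of an azine with an alkyne.

One group separates the two reactions: the bromo member has a bromine atom on C9 where the ethyl member has an ethyl group. On the left-hand side of each stands a six-membered azine ring of two carbons and four nitrogens, with C9 and C11 opposite each other, joined through N7 and N2 on one side and through N8 and N3 on the other, and with a hydrogen on C11. Beside it stands an alkyne whose C1 carries a methoxy group and whose C5 carries a hydrogen. On the right-hand side stands one bicyclic molecule: C9 and C11 are bridgeheads, linked by three two-atom bridges, N7-N2, N8-N3 and C1-C5, each drawn as a double bond. The right-hand side has two bonds that the left-hand side lacks, C9-C1 and C11-C5. No bond is gone outright. C9-N7, C9-N8, N2-C11 and N3-C11 drop to single bonds, N7-N2 and N8-N3 rise to double bonds, and C1-C5 goes from a triple to a double bond. The changed group sits directly on C9, an atom whose bonds change: on the left it is attached to a ring carbon of the azine, on the right to a bridgehead that holds the new bond to C1.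

Both reaction energies are defined alike: the difference between the separate, relaxed molecules of the two sides, with the left-hand side subtracted; the reaction energies compared are electronic ones, for the gas phase; reaction energies are ranked with their signs, the more negative being the lower, and not ranked at 1.0 kcal/mol or less apart; the structures of reactants and products were optimised once, at B3LYP-D3(BJ)/def2-SVP, and both levels use them.

Taken at B3LYP/def2-SVP, the reaction energy is -39.0 kcal/mol in the bromo member's case and -40.6 kcal/mol in the ethyl member's, so that the ethyl member lies 1.6 kcal/mol lower.

The bromo member's reaction energy at B3LYP-D3(BJ)/def2-SVP amounts to -46.9 kcal/mol, the ethyl member's to -48.8 kcal/mol: the ethyl member is lower in reaction energy by 1.9 kcal/mol.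

The ethyl member's reaction energy less the bromo member's equals the energy of an exchange on paper, in which the ethyl member's reaction runs forwards and the bromo member's backwards.

From B3LYP/def2-SVP to B3LYP-D3(BJ)/def2-SVP, -7.9 kcal/mol is the shift of the bromo member's reaction energy and -8.2 kcal/mol that of the ethyl member's; the difference between the two changes by 0.3 kcal/mol, from -1.6 kcal/mol to -1.9 kcal/mol.

The count for this class covers 100 pairs built from 84 reactions: the median shift of a reaction energy is 8.2 kcal/mol in size, the median change of a difference 0.9 kcal/mol; eight in ten differences change by 2.0 kcal/mol or less; for the 85 pairs that can be ranked at B3LYP/def2-SVP, the ranking at B3LYP-D3(BJ)/def2-SVP is the same in 81, reversed in none and too close to call in 4; this pair was itself counted for the class.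

If a further pair from the class is to be judged, the difference at B3LYP-D3(BJ)/def2-SVP can be put equal to the one at B3LYP/def2-SVP, a rule that is off by 2.0 kcal/mol or less eight times out of ten; in 81 of the 85 ranked pairs the lower member stays the same; for a single reaction energy the median shift is 8.2 kcal/mol: at least twice a difference's 0.9 kcal/mol; the counts compare one setting with the other and give no verdict on either level.

The rule, applied to this pair, misses by 0.3 kcal/mol, within the 2.0 kcal/mol allowed; the ethyl member stays the lower member, at B3LYP/def2-SVP and at B3LYP-D3(BJ)/def2-SVP.

How often such an estimate holds was counted on some computed cases of the class; for further cases it may hold less often.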